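The bonds that have to be made and broken in this step run between the labelled atoms of `COc1ccccc1[C:3]1=[CH:6][CH2:9][O:1][S@@:5](=O)[CH2:4]1>>COc1ccccc1[C:3]([CH:6]=[CH2:9])=[CH2:4].O=[S:5]=[O:1]`. The step drawn here, read from left to right, is a retro-hetero-Diels-Alder loss of sulfur dioxide from a sultine to a diene.

The reactant is a six-membered ring made up of C3, C6, C9, O1, S5 and C4, and C3-C6 is its one carbon-carbon double bond. S5 is a stereogenic sulfur: it holds ring bonds to O1 and C4 and carries an unlabelled oxygen, drawn with a double bond. O1 links S5 to the methylene C9, and the methylene C4 links S5 to C3. C6 carries one hydrogen and joins C3 to C9. C3 bears the aryl group, a benzene ring with a methoxy group on the ring carbon adjacent to the one bound to C3.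

Two bonds break: C4-S5, between carbon and sulfur, and C9-O1, between carbon and oxygen. These two lie on either side of the O1-S5 link, so the ring opens at two places and the sulfur leaves with both its oxygens. No bond arises between atoms that were apart in the reactant. At the saddle point the reacting atoms form a ring of six atoms, and the shape is endo.

In the same step C4-C3 rises to a double bond, C6-C9 rises to a double bond, and C3-C6 drops to a single bond. The diene `[CH2:9]=[CH:6][C:3](=[CH2:4])c1ccccc1OC` is an open chain with methylene ends at C4 and C9, and the aryl group remains on C3. O1-S5 rises to a double bond, which gives sulfur dioxide, `O=S=O`.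

The geometries come from B3LYP-D3(BJ)/def2-SVP; the barriers, electronic energies in the gas phase, count from the reactant at its lowest located minimum. This step's barrier is 19.6 kcal/mol at B3LYP-D3(BJ)/def2-SVP and 24.9 kcal/mol at ωB97M-V/def2-TZVP: it moves by +5.3 kcal/mol. In its class, 78 steps computed alike, the same change comes to +5.6 kcal/mol in the median and to between +3.5 kcal/mol and +8.1 kcal/mol in eight of ten: this step lies inside that span. A next step of this class computed alike: its barrier at B3LYP-D3(BJ)/def2-SVP plus the class's median, give or take 2.5 kcal/mol, is what to expect at ωB97M-V/def2-TZVP: it held in eight of ten or more of these steps. For this step too the sum came within the allowance: 25.2 kcal/mol, 0.3 kcal/mol from its barrier at ωB97M-V/def2-TZVP.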